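Which groups sit on the reacting atoms of `CO[B:5](OC)[CH2:7][CH:4]=[CH2:6].FC(F)[CH:8]=[O:1]>>CO[B:5](OC)[O:1][C@H:8](C(F)F)[CH2:6][CH:4]=[CH2:7]`? The step drawn here, read from left to right, is an allylboration of an aldehyde.

On the left, B5 carries two methoxy groups and, through C7, an allyl chain: C7 is a methylene, C4 bears one hydrogen, and C6 is the methylene end of the carbon-carbon double bond. That molecule is dimethyl allylboronate. Its partner is difluoroacetaldehyde, in which C8 bears one hydrogen and a difluoromethyl group and is doubly bonded to O1.

What stands on the right? One molecule, a borate ester, in which B5 holds three oxygens: two methoxy oxygens and O1. O1 links B5 to C8, and C8 is a stereocentre, drawn with one configuration, bearing hydrogen, the difluoromethyl group, O1 and C6. From C6 the chain runs through C4 to C7, now the methylene end of a double bond.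

Which bonds are new, and which are gone? C6-C8 forms and B5-O1 forms, while C7-B5 breaks. C4-C7 rises to a double bond, C6-C4 drops to a single bond, and O1-C8 drops to a single bond.

A reaction energy is the difference between the separate, relaxed molecules of the two sides; the energies are electronic, in the gas phase; the geometries come from B3LYP-D3(BJ)/def2-SVP and stay the same at both levels. From B3LYP/def2-SVP to B3LYP-D3(BJ)/def2-SVP this step's reaction energy goes from -49.5 kcal/mol to -54.3 kcal/mol; the shift is -4.8 kcal/mol. In this class, with 98 steps counted, the shift has its median at -5.9 kcal/mol; -7.0 kcal/mol to -4.7 kcal/mol holds eight of ten; this step is among those counted and lies inside that span. For a further step in this class, the estimate of the reaction energy at B3LYP-D3(BJ)/def2-SVP is the value at B3LYP/def2-SVP less 5.9 kcal/mol, usually to within 1.2 kcal/mol (how far the span above reaches from its median); that margin is on the change of level alone. Worked on this step, -49.5 kcal/mol less 5.9 kcal/mol makes -55.4 kcal/mol; the calculation at B3LYP-D3(BJ)/def2-SVP has -54.3 kcal/mol; the difference, 1.1 kcal/mol, is inside the margin.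

How often such an estimate holds was counted on some computed cases of the class; for further cases it may hold less often.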